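`COC(=O)[C:9]#[N+:1][S-:2].C[C:5]1=[CH:3]CCC1=O`

Start with C9-C5, S2-C3, C9-N1 and C5-C3, the four bonds that change in this reaction: `COC(=O)[C:9]#[N+:1][S-:2].C[C:5]1=[CH:3]CCC1=O>>COC(=O)[C:9]1=[N:1][S:2][C@H:3]2CCC(=O)[C@@:5]12C`. As drawn, from left to right, this step is a 1,3-dipolar cycloaddition of a nitrile sulfide to an alkene.

What stands on the left? The nitrile sulfide is a chain of three atoms, C9, N1 and S2. C9 is triply bonded to N1, and sulfur sits at the end of the chain, bound to N1. As drawn, N1 carries a positive formal charge and S2 a negative one. C9 has one further substituent, a methyl ester group, attached through its carbonyl carbon.

And the partner? It is a five-membered ring ketone with one double bond in the ring, C5-C3, and this is the alkene of the step. C5 bears a methyl group and is attached directly to the ketone carbon. C3 bears one hydrogen and is attached to a ring methylene.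

Which end of the chain goes to which end of the alkene? C9-C5 forms, joining the carbon with the ester to the carbon with the methyl group. S2-C3 forms, joining sulfur to the carbon with the hydrogen. C9-N1 drops to a double bond, and C5-C3 drops to a single bond.

What is new in the product? A second five-membered ring, made of C9, N1, S2, C3 and C5, now shares C5-C3 with the ketone ring. The formal charges on N1 and S2 are gone. C5 now bears four carbons: the methyl carbon, the ketone carbon, C3 and C9. C3 bears S2, its hydrogen, C5 and the ring methylene.

Gas phase, electronic energies, barriers from the complex of the two partners; the geometries come from B3LYP-D3(BJ)/def2-SVP. Counted from the separated molecules this step's barrier at B3LYP/def2-SVP is 14.0 kcal/mol: the two first bind to a complex 3.5 kcal/mol below them, and it is from that complex that the climb to the saddle point starts; so the barriers here count from it. The depth of the complex is no sharp number here: in a double-zeta basis close partners borrow each other's basis functions, and that lowers both the complex and the transition state by a few kcal/mol against the separated molecules. The barrier of this step: 17.5 kcal/mol at B3LYP/def2-SVP; 14.2 kcal/mol at B3LYP-D3(BJ)/def2-SVP; the move, -3.3 kcal/mol. Among the 667 steps of its class computed alike the median move is -2.7 kcal/mol; between -3.8 kcal/mol and -1.2 kcal/mol lie eight of ten: this step lies inside that span. What to allow for on a next step of this class computed alike: 1.5 kcal/mol around the barrier at B3LYP/def2-SVP with the class's median added, as in eight of ten or more of these steps. For this step the sum is 14.8 kcal/mol and the barrier at B3LYP-D3(BJ)/def2-SVP 14.2 kcal/mol: 0.6 kcal/mol apart, within the allowance; without the median added the miss is 3.3 kcal/mol; this step is itself among the 667 steps counted.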